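`C[C:9]#[CH:7].C1CCC([S:2][OH:8])C1>>C/[CH:9]=[CH:7]/[S@:2](C1CCCC1)=[O:8]`

`C[C:9]#[CH:7].CC(C)(C)[S:2][OH:8]>>CC(C)(C)[S@:2](/[CH:7]=[CH:9]/C)=[O:8]`

Each of the two reactions drawn here, read from left to right, is a syn addition of a sulfenic acid to an alkyne over five centres, giving the vinyl sulfoxide.

The single change between the two structures is the alkyl group on S2. In the cyclopentyl member this group is a saturated ring of five carbons. One ring carbon joins it to S2. In the tert-butyl member the group is a quaternary carbon bearing three methyl groups, and that carbon joins it to S2. S2 gains a bond in the reaction, and the varied group stands directly on this reacting atom. Both members have the same partner, propyne, a terminal alkyne in which C7 carries one hydrogen and C9 carries the methyl group. In each sulfenic acid, S2 is bonded to the alkyl group and to O8, and O8 bears H8. Two bonds form in both reactions, C9-H8 and C7-S2, and one breaks, O8-H8. The C9-C7 triple bond drops to a double bond. The sulfur-oxygen bond is drawn single in the acid and double in the product. The products are vinyl sulfoxides: S2 bears the alkyl group, O8 and C7. C7 keeps its hydrogen, and C9 carries the former H8 and the methyl group, which stands trans to sulfur across the double bond.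

One set of geometries, from B3LYP-D3(BJ)/def2-SVP, serves both levels; two barriers that lie 1.0 kcal/mol or less apart count as too close to call; the two barriers have one kind of zero: the separated molecules; the barriers are told in electronic energy, in the gas phase. At B3LYP/def2-SVP the calculation gives 16.4 kcal/mol for the cyclopentyl member and 17.5 kcal/mol for the tert-butyl member: the two lie 1.1 kcal/mol apart, and the cyclopentyl member has the lower barrier. At B3LYP-D3(BJ)/def2-SVP one finds a barrier of 11.1 kcal/mol for the cyclopentyl member and of 11.5 kcal/mol for the tert-butyl member; the gap, 0.4 kcal/mol, is too close to call. The barriers move by -5.3 kcal/mol for the cyclopentyl member and by -6.0 kcal/mol for the tert-butyl member between B3LYP/def2-SVP and B3LYP-D3(BJ)/def2-SVP; the gap, the tert-butyl member's barrier less the cyclopentyl member's, goes from +1.1 kcal/mol to +0.4 kcal/mol: a move of 0.7 kcal/mol. Taking the counted pairs of the class together, 212 pairs of 169 reactions, the sizes of the moves have these medians: 6.9 kcal/mol for a barrier, 0.5 kcal/mol for a gap; for eight of ten gaps the move is 1.2 kcal/mol or less; where the gap is called at B3LYP/def2-SVP, in 98 pairs, the order holds at B3LYP-D3(BJ)/def2-SVP in 79, turns in none and is too close to call in 19; this pair is among those counted. When a further pair of the class is taken up, the gap at B3LYP/def2-SVP stands for the gap at B3LYP-D3(BJ)/def2-SVP, give or take 1.2 kcal/mol in eight cases of ten; a single barrier is another matter: its median move, 6.9 kcal/mol, is at least twice the gap's, 0.5 kcal/mol; none of these numbers says how accurate either level is. The gap of this pair moves by 0.7 kcal/mol, which lies within the 1.2 kcal/mol of eight in ten; and the order that is called at B3LYP/def2-SVP cannot be called at B3LYP-D3(BJ)/def2-SVP.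

How often such an estimate holds was counted on some computed cases of the class; for further cases it may hold less often.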